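The bonds to be made and broken in `C[C:6]1=[C:8](c2ccc(C(F)(F)F)cc2)[CH2:3]S[CH2:1]1>>C[c:6]1[c:8](-c2ccc(C(F)(F)F)cc2)[cH:3]s[cH:1]1.[H][H]` are H3-H1, which forms, and H3-C3 and C1-H1, which break. The step drawn here, read from left to right, is a loss of dihydrogen from a five-membered ring (a 1,4-elimination across the ring). The five-membered ring of the reactant runs from C1 through sulfur to C3, on to C8 and C6, and back to C1. C1 and C3 are the two methylene carbons bonded to sulfur, and each gives up one hydrogen: H1 from C1, H3 from C3. C6 carries a methyl group. C8 carries a phenyl ring with the trifluoromethyl group at its para position. C6 and C8 share the double bond drawn in the reactant. The two departing hydrogens start on different ring carbons, and they leave as one molecule of dihydrogen. Along the ring, C3-C8 and C6-C1 gain double-bond character, and C8-C6 gives up double-bond character.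

How high is the saddle point of this step? From which starting point is that height counted? How does the number respond to a new level of theory or a new medium? And where does the step end in energy?

What follows is electronic energy at ωB97M-V/def2-TZVP on geometries from B3LYP-D3(BJ)/def2-SVP in the gas phase, with each barrier counted from the reactant at its lowest located minimum, wherever nothing else is named. The step faces a barrier that comes to 62.7 kcal/mol in electronic energy above the reactant at its lowest located minimum at ωB97M-V/def2-TZVP//B3LYP-D3(BJ)/def2-SVP in the gas phase. The count can also begin on the path itself, and there the calculation reports a barrier that comes to 62.7 kcal/mol in electronic energy above the minimum at the reactant end of the path at ωB97M-V/def2-TZVP//B3LYP-D3(BJ)/def2-SVP in the gas phase.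

Next comes the level of theory. Level after level on the same structures (the saddle point and the minima on both sides, from B3LYP-D3(BJ)/def2-SVP), the barrier in electronic energy above the reactant at its lowest located minimum in the gas phase reads 59.3 kcal/mol at B3LYP-D3(BJ)/def2-SVP, 65.7 kcal/mol at B3LYP/6-31G(d), 59.4 kcal/mol at B3LYP-D3(BJ)/def2-TZVP, 64.4 kcal/mol at ωB97X-D/def2-TZVP and 62.7 kcal/mol at ωB97M-V/def2-TZVP. One comparison starts from the level of the geometries: in electronic energy in the gas phase, the change from B3LYP-D3(BJ)/def2-SVP to B3LYP/6-31G(d)//B3LYP-D3(BJ)/def2-SVP raises the barrier, counted from the reactant at its lowest located minimum, by 6.4 kcal/mol. A second comparison has the same starting level: in electronic energy in the gas phase, the change from B3LYP-D3(BJ)/def2-SVP to B3LYP-D3(BJ)/def2-TZVP//B3LYP-D3(BJ)/def2-SVP moves the barrier, counted from the reactant at its lowest located minimum, by 0.1 kcal/mol: the two values count as about the same. A third completes the series: in electronic energy in the gas phase, the change from B3LYP-D3(BJ)/def2-SVP to ωB97X-D/def2-TZVP//B3LYP-D3(BJ)/def2-SVP raises the barrier, counted from the reactant at its lowest located minimum, by 5.1 kcal/mol.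

The last variation is the medium, with two solvents and two continuum models for each. At B3LYP-D3(BJ)/def2-SVP, in electronic energy, a conductor-like polarizable continuum model of acetonitrile in place of the gas phase moves the barrier, counted from the reactant at its lowest located minimum, by 0.5 kcal/mol: the two values count as about the same. Under the second model for that solvent, at B3LYP-D3(BJ)/def2-SVP, in electronic energy, the SMD (solvation model based on density) continuum model of acetonitrile in place of the gas phase moves the barrier, counted from the reactant at its lowest located minimum, by 0.8 kcal/mol: the two values count as about the same. Turning to the other solvent, at B3LYP-D3(BJ)/def2-SVP, in electronic energy, a conductor-like polarizable continuum model of toluene in place of the gas phase moves the barrier, counted from the reactant at its lowest located minimum, by 0.2 kcal/mol: the two values count as about the same. Its second model closes the set: at B3LYP-D3(BJ)/def2-SVP, in electronic energy, the SMD (solvation model based on density) continuum model of toluene in place of the gas phase moves the barrier, counted from the reactant at its lowest located minimum, by 0.7 kcal/mol: the two values count as about the same.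

The step has a reaction energy of 14.7 kcal/mol in electronic energy between the minima at the two ends of the path at B3LYP-D3(BJ)/def2-SVP in the gas phase. The path also shows a reaction energy of 15.1 kcal/mol in electronic energy between the minima at the two ends of the path at ωB97M-V/def2-TZVP//B3LYP-D3(BJ)/def2-SVP in the gas phase.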